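Take nothing on trust, and begin at the reactant end of the path, where two separate molecules stand with all their drawn bonds in place: `CC(=O)/[CH:4]=[N+:2](/C)[O-:7].C[C:6](C1CC1)=[S:5]>>CC(=O)[C@H:4]1[N:2](C)[O:7][C@@:6](C)(C2CC2)[S:5]1`.

The step drawn here, read from left to right, is a 1,3-dipolar cycloaddition of a nitrone to a thiocarbonyl group.

Read the left side atom by atom. C4 carries one hydrogen and an acetyl group and is double-bonded to N2. N2 carries a methyl group and the formal positive charge. O7, bonded to N2, carries the formal negative charge. In the partner, C6 carries a methyl group and a cyclopropyl ring and is double-bonded to S5.

Now the right side. It holds a five-membered ring, and the atoms run C4, N2, O7, C6, S5 around it. Two bonds form to close this ring: C4-S5 and O7-C6. C4-N2 drops to a single bond, and S5-C6 drops to a single bond as well. N2-O7 is drawn single on both sides. The acetyl group, the methyl groups and the cyclopropyl ring stay where the drawing puts them.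

A drawing carries no distances and no energies, and every number needs its terms stated. Throughout, the level is B3LYP-D3(BJ)/def2-SVP in the gas phase, the energies are given in electronic energy and a barrier is counted from the complex of the two partners, unless something else is named. For the bonds, the bond orders are of Wiberg's kind, in the IAO basis and the charges are IAO charges.

How far apart are C4 and S5, and O7 and C6, near the start of the stretch? At 1% of the stretch of the path in which the bonds change, the electronic energy at B3LYP-D3(BJ)/def2-SVP in the gas phase is 2.6 kcal/mol above the complex of the two partners, with C4-S5 at 2.98 Å (bond order 0.04), O7-C6 at 2.62 Å (0.06).

Where does the transition state lie? 55% of the stretch of the path in which the bonds change lies before the transition state.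

What do C4-S5 and O7-C6 show at that place? At 55% of the stretch of the path in which the bonds change, the electronic energy at B3LYP-D3(BJ)/def2-SVP in the gas phase is 7.9 kcal/mol above the complex of the two partners, with C4-S5 at 2.48 Å (bond order 0.32), O7-C6 at 1.97 Å (0.41). The reacting atoms form a ring of five atoms there. The shape is endo, with the methyl group on C6 pointing to the side of N2, and s-cis, with the oxygen of the carbonyl group on C4 on the same side of its bond to C4 as the double bond C4-N2.

How far have the bond changes come at this saddle point? Judged by how far the bond changes have come, the transition state is early.

How high is the pass? The calculation gives a barrier that comes to 7.9 kcal/mol above the complex of the two partners, in electronic energy at B3LYP-D3(BJ)/def2-SVP in the gas phase. A second level stands beside it with a barrier that comes to 7.9 kcal/mol above the complex of the two partners, in electronic energy at ωB97M-V/def2-TZVP//B3LYP-D3(BJ)/def2-SVP in the gas phase.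

The path has a single stage.

And what of C4-S5 and O7-C6 near the far edge of the stretch? At 97% of the stretch of the path in which the bonds change, the electronic energy at B3LYP-D3(BJ)/def2-SVP in the gas phase is 5.8 kcal/mol below the complex of the two partners, with C4-S5 at 2.00 Å (bond order 0.81), O7-C6 at 1.49 Å (0.87).

At 97% of that stretch the path is not yet at its end: the energy there lies 3.7 kcal/mol above the minimum at the product end of the path. Next comes a reaction energy that comes to -9.5 kcal/mol between the minima at the two ends of the path, in electronic energy at B3LYP-D3(BJ)/def2-SVP in the gas phase.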